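Take the structures as drawn, `CCOC(=O)C[C:7]#[CH:1].C1CO[BH:5]O1>>CCOC(=O)C[C:7](=[CH2:1])[B:5]1OCCO1`. C1 is the end carbon of the triple bond and carries one hydrogen. C7, its partner in that bond, carries a methylene group, and the methylene leads on to the ester group. B5 stands in a five-membered ring, bonded to two oxygen atoms, and it carries H5.

Which bonds must change? C7-B5 forms, C1-H5 forms, and B5-H5 breaks. Boron ends on C7, beside the methylene group, and C1 ends as a methylene end. The step drawn here, read from left to right, is a hydroboration of an alkyne by a free monomeric borane, boron and hydrogen adding to one side over four centres.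

Where does the geometry come from? The saddle point and the minima on both sides were optimised at B3LYP-D3(BJ)/def2-SVP, and every other level here is a single point on those geometries. Unless something else is named, barriers are counted from the separated molecules and given in electronic energy, in the gas phase, at B3LYP-D3(BJ)/def2-SVP.

What does going to each other level do to the barrier of this saddle point? Begin with one functional kept and the basis set changed. With B3LYP-D3(BJ)/def2-SVP as the reference, B3LYP-D3(BJ)/def2-TZVP//B3LYP-D3(BJ)/def2-SVP gives a barrier, counted from the separated molecules, that is 7.9 kcal/mol higher, in electronic energy in the gas phase. Three further levels share that new basis set, each with a functional of its own. For the first of them, with B3LYP-D3(BJ)/def2-SVP as the reference, PBE0-D3(BJ)/def2-TZVP//B3LYP-D3(BJ)/def2-SVP moves the barrier, counted from the separated molecules, by no more than 0.8 kcal/mol, in electronic energy in the gas phase: the two values count as about the same. For the second, with B3LYP-D3(BJ)/def2-SVP as the reference, ωB97X-D/def2-TZVP//B3LYP-D3(BJ)/def2-SVP gives a barrier, counted from the separated molecules, that is 5.8 kcal/mol higher, in electronic energy in the gas phase. For the third, with B3LYP-D3(BJ)/def2-SVP as the reference, ωB97M-V/def2-TZVP//B3LYP-D3(BJ)/def2-SVP gives a barrier, counted from the separated molecules, that is 5.1 kcal/mol higher, in electronic energy in the gas phase. The last level has a basis set of its own. There, with B3LYP-D3(BJ)/def2-SVP as the reference, M06-2X/6-31G(d)//B3LYP-D3(BJ)/def2-SVP gives a barrier, counted from the separated molecules, that is 2.3 kcal/mol higher, in electronic energy in the gas phase.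

How high, then, is the barrier at each level? The calculation gives a barrier of 27.3 kcal/mol at B3LYP-D3(BJ)/def2-SVP in the gas phase, in electronic energy, above the separated molecules. Next comes a barrier of 35.2 kcal/mol at B3LYP-D3(BJ)/def2-TZVP//B3LYP-D3(BJ)/def2-SVP in the gas phase, in electronic energy, above the separated molecules. The third value is a barrier of 28.1 kcal/mol at PBE0-D3(BJ)/def2-TZVP//B3LYP-D3(BJ)/def2-SVP in the gas phase, in electronic energy, above the separated molecules. Then stands a barrier of 33.1 kcal/mol at ωB97X-D/def2-TZVP//B3LYP-D3(BJ)/def2-SVP in the gas phase, in electronic energy, above the separated molecules. Beside it stands a barrier of 32.4 kcal/mol at ωB97M-V/def2-TZVP//B3LYP-D3(BJ)/def2-SVP in the gas phase, in electronic energy, above the separated molecules. The list closes with a barrier of 29.6 kcal/mol at M06-2X/6-31G(d)//B3LYP-D3(BJ)/def2-SVP in the gas phase, in electronic energy, above the separated molecules.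

What separates the two ends of the step, taking the levels in the same order? The computed start is a reaction energy of -55.4 kcal/mol at B3LYP-D3(BJ)/def2-SVP in the gas phase, in electronic energy, between the separate, relaxed molecules of the two sides. Next comes a reaction energy of -49.8 kcal/mol at B3LYP-D3(BJ)/def2-TZVP//B3LYP-D3(BJ)/def2-SVP in the gas phase, in electronic energy, between the separate, relaxed molecules of the two sides. The third value is a reaction energy of -54.7 kcal/mol at PBE0-D3(BJ)/def2-TZVP//B3LYP-D3(BJ)/def2-SVP in the gas phase, in electronic energy, between the separate, relaxed molecules of the two sides. Then stands a reaction energy of -51.6 kcal/mol at ωB97X-D/def2-TZVP//B3LYP-D3(BJ)/def2-SVP in the gas phase, in electronic energy, between the separate, relaxed molecules of the two sides. Beside it stands a reaction energy of -51.6 kcal/mol at ωB97M-V/def2-TZVP//B3LYP-D3(BJ)/def2-SVP in the gas phase, in electronic energy, between the separate, relaxed molecules of the two sides. The list closes with a reaction energy of -53.8 kcal/mol at M06-2X/6-31G(d)//B3LYP-D3(BJ)/def2-SVP in the gas phase, in electronic energy, between the separate, relaxed molecules of the two sides.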